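`N1(C)CCN(CC1)c1nc(n[c:4](c1Cl)[Cl:2])NC.[c:1]1(ccccc1)[O-:8]`

What stays the same in both reactions is the substrate, `[c:4]1([Cl:2])nc(nc(c1Cl)N1CCN(C)CC1)NC`, and the two bonds at stake on it. In each reaction C4-O8 forms and C4-Cl2 breaks, with chloride among the products; the methylamino group, the other chlorine and the piperazine ring stay as drawn. The reaction with the phenoxide is `N1(C)CCN(CC1)c1nc(n[c:4](c1Cl)[Cl:2])NC.[c:1]1(ccccc1)[O-:8]>>c1(Cl)[c:4]([O:8][c:1]2ccccc2)nc(nc1N1CCN(CC1)C)NC.[Cl-:2]`. The reaction with the isopropoxide is `C1N(C)CCN(c2nc(n[c:4](c2Cl)[Cl:2])NC)C1.C(C)([O-:8])C>>c1(N2CCN(C)CC2)c([c:4]([O:8]C(C)C)nc(n1)NC)Cl.[Cl-:2]`. Each step is an attack by an anionic nucleophile at an aromatic carbon that bears a halogen.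

One thing differs: the group on O8. In the phenoxide O8 is bonded to C1 of a benzene ring, and in the isopropoxide it is bonded to the central carbon of an isopropyl group. The change therefore sits on the partner, at O8, while C4 and Cl2 belong to the substrate.

A sceptic stops here and asks what has to be known. How high is the barrier with each partner? How far is O8 from C4 at each transition state? How long is the bond to Cl2 there? And what energy separates the two sides of each reaction?

The barrier comes before anything else, and its terms need stating. The measure is gas-phase electronic energy, from the partners' complex, except where stated. OrbMol v2 (a neural network potential) yielded the geometries and energies. In the calculation, from the phenoxide member to the isopropoxide member the barrier goes down by 9.1 kcal/mol, from 16.6 kcal/mol to 7.5 kcal/mol. The barrier belongs to a single initial conformer.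

Two barriers are two energies, and the geometry behind them is open. The change was made at O8, and O8 is an atom of the new bond. How far apart are O8 and C4 in each optimised saddle point? C4-O8 at the transition state of the phenoxide member, 1.82 Å, is shorter than that bond at the transition state of the isopropoxide member, 2.24 Å.

The bond that breaks lies in the substrate, with Cl2 on C4. How long is it at each saddle point? C4-Cl2 at the transition state of the phenoxide member, 1.78 Å, is longer than that bond at the transition state of the isopropoxide member, 1.74 Å.

One question remains. Both product sides hold chloride, and the two new molecules differ in the group on O8, the group that the partner brought. What is the energy of each step as a whole? The reaction energy from the first minimum to the last, with the products still together as one complex for the isopropoxide member, -55.2 kcal/mol, is lower than that for the phenoxide member, -22.0 kcal/mol. The potential mimics ωB97M-V in def2-TZVPD. A correction fitted to DFT on like steps lowered the energy of the saddle point by three tenths of a kcal/mol.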